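`[Rh+2:6]<-1<-2<-3<-4(<-[n:3]5c([NH:5]C6CCCCC6)[nH]c(=O)cc5-c5ccc6c(cn[nH]6)[cH:1]5)([O:7]C(=[O:2])C(C)(C)C)<-[cH]5[cH]4[cH-]1[cH]2[cH]53`

Our organic partner is a six-membered pyrimidinone ring that carries a cyclohexylamino group and an indazole, and it sits on Rh6 through the ring nitrogen N3. Look at the step, drawn here for this rhodium complex: `[Rh+2:6]<-1<-2<-3<-4(<-[n:3]5c([NH:5]C6CCCCC6)[nH]c(=O)cc5-c5ccc6c(cn[nH]6)[cH:1]5)([O:7]C(=[O:2])C(C)(C)C)<-[cH]5[cH]4[cH-]1[cH]2[cH]53>>[Rh+2:6]<-1<-2<-3<-4<-5(<-[O:7]=C([OH:2])C(C)(C)C)([c:1]6c7cn[nH]c7ccc6-c6cc(=O)[nH]c([n:3]56)[NH:5]C5CCCCC5)<-[cH]5[cH]4[cH]1[cH-]3[cH]52`

What happens here is a carbon-hydrogen cleavage at rhodium in which a bound carboxylate takes the hydrogen. What sits on the metal? The ligands of Rh6 at the start include cyclopentadienyl and pivalate, and at the start C1 touches Rh6, though no bond is drawn. In the drawing Rh6-C1 and H1-O2 form while C1-H1 breaks. At the finish a five-membered ring runs through Rh6, N3 and C1, and pivalic acid stays on the metal through O7. Both energies and geometries were taken from a neural network potential named OrbMol v2. The complex is a singly charged cation, computed without a counterion. Only this step of the cycle was computed.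

Here is a blind forecast: the forecaster saw a note on the starting form, the drawing and the kind of step, and no number. The forecaster read a cationic half-sandwich rhodium with much of the organisation for cleavage already in place, and reasoned that O2 had only to swing toward H1 through a compact six-membered arrangement, which pointed to a modest barrier. It judged the bare cyclopentadienyl ring less donating than a permethylated one, which left the metal more electrophilic and helped the attack on C1-H1. Against this it weighed the amino hydrogen H5, which probably held the pivalate by a hydrogen bond in the start and would cost energy as the carboxylate turned, and the crowded bay beside the fused pyrazole ring, which added strain at C1. For the finish it balanced a strong rhodium-aryl bond in a five-membered metallacycle against the lost carbon-hydrogen bond and the lost ionic rhodium-carboxylate bond. With ring strain and the lost hydrogen bond counted in, it settled on a step near thermoneutral and tipped slightly downhill. At the transition state it pictured the metal already near a bond to C1, with C1-H1 substantially stretched and the proton roughly midway to O2.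

What did the calculation find? Rh6-C1 runs from 2.47 Å at the outset to 2.19 Å at the top and to 2.02 Å at the finish. The forecast of 2.19 Å for Rh6-C1 in the transition structure met the computed value. C1-H1 moves from 1.08 Å at the outset to 1.29 Å at the top, and the guess for C1-H1 at the saddle point, 1.36 Å, turned out 0.07 Å too long. At the top H1-O2 is 1.37 Å, at the finish 0.98 Å, and at the top the angle C1-H1-O2 comes to 167°. And the anchor at N3? Rh6-N3 moves from 2.09 Å at the outset to 2.08 Å at the top and to 2.08 Å at the finish, and at the top the angle N3-Rh6-C1 is 77°, at the finish 78°. What does the pivalate do at the metal? At the outset Rh6-O7 is 2.04 Å, at the top 2.08 Å, at the finish 2.14 Å. And the amino hydrogen that the forecaster watched? At the top H5···O7 comes to 2.1 Å; it is 2.0 Å at the outset and 2.6 Å at the finish.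

Now you can turn to the energies. OrbMol v2 approximates ωB97M-V/def2-TZVPD; a small network taught at that level on similar steps corrected its electronic energies. Electronic energies contain no zero-point energy, while a hydrogen moves in this step. The measure is gas-phase electronic energy, from the starting form. The calculation gives an 8.7 kcal/mol barrier. A single initial conformer stands behind the barrier. The barrier is counted from the form with one free carboxylate arm, not from the chelate. The guess of 11.0 kcal/mol for the barrier lay 2.3 kcal/mol too high. Where does the step land? The step ends 9.9 kcal/mol below its start, which leaves an activation barrier of 18.6 kcal/mol for the way back. The guess of -2.0 kcal/mol for the end minus the start came out 7.9 kcal/mol too high.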